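Notes to self, starting at the reactant end of the path. The reactant is `C[S@@:5](=[O:2])[C@:8]1(c2c(F)c(F)c(F)c(F)c2F)CC[CH2:1]1`. S5 carries a methyl group, the doubly bonded O2 and C8. C8 carries S5 and a pentafluorophenyl ring, whose five other ring positions all bear fluorine. C8 also belongs to a carbocycle, with C1 as one of its neighbours there. That carbocycle is a four-membered ring. C1 carries H1 and a second hydrogen, and it is bonded to the next ring carbon.

The whole step as drawn is `C[S@@:5](=[O:2])[C@:8]1(c2c(F)c(F)c(F)c(F)c2F)CC[CH2:1]1>>C[S:5][OH:2].Fc1c(F)c(F)c([C:8]2=[CH:1]CC2)c(F)c1F`. The step drawn here, read from left to right, is a sulfoxide syn elimination.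

Reading the right side: two molecules stand there. One is `C[S:5][OH:2]`, where the former H1 sits on O2, O2 sits on S5, and S5 keeps its methyl group. The other is `Fc1c(F)c(F)c([C:8]2=[CH:1]CC2)c(F)c1F`, where C8 still carries the fluorinated ring and C1 and C8 are joined by a double bond. Bookkeeping by label: H1-O2 forms, H1-C1 breaks, C8-S5 breaks. That makes one bond formed and two broken, and C1-C8 rises to a double bond while S5-O2 drops to a single bond. The two unlabelled ring carbons, the methyl group and the fluorinated ring carry no drawn change.

Conventions, for later reading: energies are given in electronic energy at B3LYP-D3(BJ)/def2-SVP in the gas phase and a barrier is counted from the minimum at the reactant end of the path, unless something else is named. Also, by bond order is meant the Wiberg bond order in the IAO basis, by charge the IAO charge.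

Now the three bonds by their labels: H1-O2, H1-C1 and C8-S5. Once 23% of the stretch of the path in which the bonds change lies behind, the electronic energy at B3LYP-D3(BJ)/def2-SVP in the gas phase has come to 10.4 kcal/mol above the minimum at the reactant end of the path; H1-O2 measures 1.98 Å (bond order 0.05), H1-C1 measures 1.11 Å (0.89), C8-S5 measures 2.20 Å (0.62).

Where does the transition state lie? The transition state lies at 65% of the stretch of the path in which the bonds change.

Is that early, central or late? Early or late is judged here by the bond orders: on average the three forming and breaking bonds have come 52% of their way at the transition state (early under 40%, late over 60%), which makes it central; the place on the way, in per cent of the stretch, is a second measure.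

How do H1-C1 and H1-O2 stand against each other at the transition state? At the transition state, H1-C1 and H1-O2 are about equally far along. Along the path the bonds change in one stage.

How high is the barrier? The calculation gives a 23.5 kcal/mol barrier at B3LYP-D3(BJ)/def2-SVP in the gas phase, in electronic energy, above the minimum at the reactant end of the path, with a 38.0 kcal/mol barrier at ωB97M-V/def2-TZVP//B3LYP-D3(BJ)/def2-SVP in the gas phase, in electronic energy, above the minimum at the reactant end of the path beside it.

Back to the atoms at the top: read H1 against O2 and C1, and S5 against C8. Once 65% of the stretch of the path in which the bonds change lies behind, the electronic energy at B3LYP-D3(BJ)/def2-SVP in the gas phase has come to 23.5 kcal/mol above the minimum at the reactant end of the path; H1-O2 measures 1.31 Å (bond order 0.38), H1-C1 measures 1.29 Å (0.51), C8-S5 measures 2.61 Å (0.28). At 65% of that stretch the path is not yet at its end: the energy there lies 19.9 kcal/mol above the minimum at the product end of the path. The step as drawn has a 3.6 kcal/mol reaction energy at B3LYP-D3(BJ)/def2-SVP in the gas phase, in electronic energy, between the minima at the two ends of the path. A basis as small as def2-SVP describes oxidised sulfur poorly. With the geometries unchanged, a better level, ωB97M-V/def2-TZVP, gives this step a reaction energy of +13.1 kcal/mol.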